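I start with the two molecules as drawn. One is `FC(F)[C:5]#[N+:2][S-:8]`. C5 carries the difluoromethyl group, and a triple bond joins C5 to N2. N2 bears the positive charge and holds S8, which bears the negative charge. The chain C5, N2, S8 has two ends, C5 and S8, and those are the atoms that take new bonds. The other molecule is `N#CC[N:6]=[CH2:4]`. N6 carries the cyanomethyl group, and a double bond joins N6 to C4, a methylene end.

So two ends meet two ends. I count exactly two ways to pair them.

One pairing joins C5 to N6 and S8 to C4. That is the carbon to dipole sulfur path, and I write it out: `FC(F)[C:5]#[N+:2][S-:8].N#CC[N:6]=[CH2:4]>>N#CC[N:6]1[C:5](C(F)F)=[N:2][S:8][CH2:4]1`. Its product is a five-membered ring. In that ring C4 sits between S8 and N6, and C5 keeps the difluoromethyl group.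

The other pairing joins C5 to C4 and S8 to N6. The carbon to dipole carbon path: this way round is one of two ways in which these two partners could add; calculation alone does not settle which way such partners take in an experiment. I write that one out too: `FC(F)[C:5]#[N+:2][S-:8].N#CC[N:6]=[CH2:4]>>N#CC[N:6]1[S:8][N:2]=[C:5](C(F)F)[CH2:4]1`. This product is a five-membered ring as well. Here S8 sits between N2 and N6, and C4 sits between C5 and N6.

Now I set the two side by side. Two new bonds form in each. N6-C4 drops to a single bond in each. C5-N2 is drawn triple at the start and double at the end. The substituents stay where they are. The one difference is which end meets which.

That leaves four open questions. How far have the new bonds come at each transition state? How high is each barrier from the shared zero? How do the two products compare? Where do the charges at the two transition states differ?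

I take the bonds now. Charges are IAO charges and bond orders are Wiberg bond orders in the IAO basis, at B3LYP-D3(BJ)/def2-SVP. I go to the carbon to dipole sulfur path, with its new bonds C5-N6 and S8-C4. C5-N6 stands at 28% of its change in bond order at the transition state of the carbon to dipole sulfur path, and S8-C4 stands at 22% of its change in bond order. The same question goes to the carbon to dipole carbon path, with its new bonds C5-C4 and S8-N6. C5-C4 stands at 39% of its change in bond order at the transition state of the carbon to dipole carbon path, and S8-N6 stands at 29% of its change in bond order. Where do these saddle points stand along their paths? The transition state is early in both paths.

Next come the heights. The setting, unless another is named: electronic energy, ωB97M-V/def2-TZVP//B3LYP-D3(BJ)/def2-SVP, the gas phase; a barrier is measured from the separated molecules. I want both barriers in one sentence, counted from the one zero. Going from the carbon to dipole carbon path to the carbon to dipole sulfur path lowers the barrier in electronic energy above the separated molecules at ωB97M-V/def2-TZVP//B3LYP-D3(BJ)/def2-SVP in the gas phase by 6.3 kcal/mol, from 9.0 kcal/mol to 2.7 kcal/mol. I write the verdict down and move on: the carbon to dipole sulfur path is favoured over the carbon to dipole carbon path, of the paths computed.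

I have a second pair of barrier heights to set beside those. The barrier in electronic energy above the separated molecules at B3LYP-D3(BJ)/def2-SVP in the gas phase on the carbon to dipole sulfur path, -2.5 kcal/mol, is lower than that on the carbon to dipole carbon path, 3.5 kcal/mol.

Now I go to the products at the end of each path. The reaction energy in electronic energy between the separate, relaxed molecules of the two sides at ωB97M-V/def2-TZVP//B3LYP-D3(BJ)/def2-SVP in the gas phase on the carbon to dipole carbon path, -47.0 kcal/mol, is higher than that on the carbon to dipole sulfur path, -55.4 kcal/mol.

That leaves the transition states themselves. I begin at the carbon end of the dipole. The charge on C5 at the transition state of the carbon to dipole sulfur path, 0.10 e, is more positive than that at the transition state of the carbon to dipole carbon path, 0.06 e. I cross to the other molecule and read its two reacting atoms, path by path. The calculation has C4 with a charge of -0.12 e at the transition state of the carbon to dipole sulfur path, beside N6 with a charge of -0.24 e. On the other path I read C4 with a charge of -0.15 e at the transition state of the carbon to dipole carbon path, beside N6 with a charge of -0.28 e. I come back to the dipole for its sulfur end. There, the charge on S8 at the transition state of the carbon to dipole sulfur path, -0.02 e, is more negative than that at the transition state of the carbon to dipole carbon path, 0.16 e.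

Does the charge on S8 at the transition state go along with the barrier?

In this pair the lower barrier in electronic energy above the separated molecules at ωB97M-V/def2-TZVP//B3LYP-D3(BJ)/def2-SVP in the gas phase goes with the more negative charge on S8 at the transition state.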